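How do I read this step, `C[C@@H:7]1[CH:9]=[C:3](c2ccoc2)[O:1]1>>C/[CH:7]=[CH:9]/[C:3](c1ccoc1)=[O:1]`: which bonds change between which atoms, and what barrier does it have?

The step drawn here, read from left to right, is a four-electron ring opening of a 2H-oxete.

Start with the bonds, named by their atoms. O1-C7 breaks. O1-C3 rises to a double bond. C9-C7 rises to a double bond. C3-C9 drops to a single bond. No two atoms that stand apart in the reactant become bonded: the chain O1, C3, C9, C7 runs in that order on both sides of the arrow.

Now look at what carries those bonds in the reactant. The four labelled atoms make up a four-membered ring, with O1 as the ring oxygen, held by single bonds to C3 and to C7. C3 and C9 share the one carbon-carbon double bond of that ring. C3 bears a furan ring, attached through a carbon that is not bonded to the furan oxygen. C9 bears one hydrogen. C7 is the saturated ring carbon: it bears a methyl group and a hydrogen, and it is the one stereocentre of the molecule. The furan ring is drawn the same on both sides of the arrow, and the methyl group stays on C7.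

The product is an open-chain unsaturated ketone. What is new in it is a carbonyl group at C3, which keeps the furan ring, and an alkene between C9 and C7, where each carbon bears one hydrogen and the methyl group stands trans to C3. The product has no stereocentre.

In this class one molecule passes through the saddle point; level, geometries and harmonic frequencies: B3LYP-D3(BJ)/def2-SVP, gas phase; both barriers count from the reactant at its lowest located minimum. The energy that vibrations keep at absolute zero, the zero-point energy, differs between starting point and saddle point: that difference is added. A correction of -1.9 kcal/mol leads from 22.7 kcal/mol in electronic energy to 20.8 kcal/mol with zero-point energy. 212 reactions of the class are counted: their median correction is -1.8 kcal/mol, and four of five run from -2.0 kcal/mol to -1.3 kcal/mol. What to try on a further reaction of the class: take off 1.8 kcal/mol, allow a margin of 0.5 kcal/mol; at least four cases in five stayed inside that. Here: 20.9 kcal/mol with the median correction, 20.8 kcal/mol by the calculation: 0.1 kcal/mol apart, inside the margin.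

How often such an estimate holds was counted on some computed cases of the class; for further cases it may hold less often.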